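Let us put the two partners on the board and read them before anything else. The chain of three nitrogens `CC(=O)[N-:4]/[N+:5](C)=[N:7]/C(F)F` has an acetyl group on N4, which bears the formal negative charge, a methyl group on the central N5, which bears the formal positive charge, and a difluoromethyl group on N7. The alkyne `CO[C:3]#[CH:8]` has a methoxy group on C3 and a hydrogen on C8. Each end of the chain can meet either alkyne carbon, and that gives us a fork with two columns.

In the column for path 1, `CC(=O)[N-:4]/[N+:5](C)=[N:7]/C(F)F.CO[C:3]#[CH:8]>>CO[C:3]1=[CH:8][N:7](C(F)F)[N:5](C)[N:4]1C(C)=O`, N7-C8 forms and N4-C3 forms. In the column for path 2, `CC(=O)[N-:4]/[N+:5](C)=[N:7]/C(F)F.CO[C:3]#[CH:8]>>CO[C:3]1=[CH:8][N:4](C(C)=O)[N:5](C)[N:7]1C(F)F`, N7-C3 forms and N4-C8 forms. In the product of path 1 the acetyl-bearing N4 sits on the methoxy-bearing C3, while the difluoromethyl-bearing N7 sits on C8. In the product of path 2 the acetyl-bearing N4 sits on C8, while the difluoromethyl-bearing N7 sits on the methoxy-bearing C3. In both columns the reacting atoms form a ring of five atoms at the transition state.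

What would one expect from the structures alone? The forecaster reasoned that the methoxy group should make C8 the nucleophilic end of the alkyne and C3 the electrophilic end. It argued that N4 would be the nucleophilic end of the chain and N7 the electrophilic one. The forecaster thought that the difluoromethyl group would drain N7 further. The forecaster reasoned that joining N4 to C3 and N7 to C8 would match these polarities, and that path 2 would pair like with like. The forecaster judged that the acetyl group would dull N4 and damp the preference. The forecaster expected that path 1 would have the lower barrier by a moderate margin.

Barriers are counted from the separated molecules; unless something else is named they are given in electronic energy, in the gas phase, at ωB97M-V/def2-TZVP//B3LYP-D3(BJ)/def2-SVP. As for the order of the two barriers, the blind forecast that path 1 would have the lower barrier does not hold: the barrier in electronic energy above the separated molecules at ωB97M-V/def2-TZVP//B3LYP-D3(BJ)/def2-SVP in the gas phase on path 1, 14.3 kcal/mol, is higher than that on path 2, 12.2 kcal/mol. The blind forecast of 3.0 kcal/mol for the gap by which path 1 would lie below the other, both barriers taken in electronic energy above the separated molecules at ωB97M-V/def2-TZVP//B3LYP-D3(BJ)/def2-SVP in the gas phase, came out 5.1 kcal/mol too large. Path 2 is favoured over path 1, of the paths computed, and the barrier in electronic energy above the separated molecules at ωB97M-V/def2-TZVP//B3LYP-D3(BJ)/def2-SVP in the gas phase of path 1 lies 2.1 kcal/mol above that of path 2.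

Now we go to the two transition states themselves and ask how far the new bonds have come in each column. By bond order is meant the Wiberg bond order in the IAO basis, by charge the IAO charge, at B3LYP-D3(BJ)/def2-SVP. The calculation has it that N7-C8 stands at 32% of its change in bond order at the transition state of path 1, while N4-C3 stands at 23% of its change in bond order. For the other pairing, the computed structure has it that N7-C3 stands at 30% of its change in bond order at the transition state of path 2, while N4-C8 stands at 26% of its change in bond order. At the transition state of path 2, N7-C3 and N4-C8 are about equally far along. The transition state is early in both paths.

Two more lines go on the board before we leave the energies. With the geometry method itself, the barrier in electronic energy above the separated molecules at B3LYP-D3(BJ)/def2-SVP in the gas phase on path 2, 6.4 kcal/mol, and that on path 1, 6.3 kcal/mol, are about the same. The products get their line as well: the reaction energy in electronic energy between the separate, relaxed molecules of the two sides at ωB97M-V/def2-TZVP//B3LYP-D3(BJ)/def2-SVP in the gas phase on path 1, -72.1 kcal/mol, is higher than that on path 2, -75.0 kcal/mol.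

That leaves the charges on the two nitrogen ends of the chain, at the points where it meets the alkyne. The charge on N7 at the transition state of path 1, -0.25 e, is more positive than that at the transition state of path 2, -0.28 e. At the other end of the chain, the charge on N4 at the transition state of path 2, -0.22 e, is more positive than that at the transition state of path 1, -0.27 e. Does the charge on N4 at the transition state go along with the barrier?

In this pair the lower barrier in electronic energy above the separated molecules at ωB97M-V/def2-TZVP//B3LYP-D3(BJ)/def2-SVP in the gas phase goes with the less negative charge on N4 at the transition state.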